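The forecaster could see the structures and the bonds that change, and it could see no number of the calculation. Energies, lengths and charges all lay out of its sight. The reaction as drawn is `CN(C)C(=O)[CH:1]=[N+:3]=[N-:7].c1coc([C:8]#[CH:6])n1>>CN(C)C(=O)[C@@H:1]1[N:3]=[N:7][CH:6]=[C:8]1c1ncco1`. As drawn, from left to right, this step is a 1,3-dipolar cycloaddition of a diazo compound to an alkyne. Partner A is `CN(C)C(=O)[CH:1]=[N+:3]=[N-:7]`, which bears C1, N3 and N7, and partner B is `[CH:6]#[C:8]c1ncco1`, which bears C6 and C8.

In partner A a chain of three atoms runs from C1 through N3 to the terminal N7, and C1 carries one hydrogen and the dimethylamide group. Partner B ends in the hydrogen-bearing C6, which is triple-bonded to C8, and C8 carries the oxazole ring at the ring carbon between oxygen and nitrogen. Two bonds form, C1-C8 and N7-C6, and a ring of five atoms closes through C1, N3, N7, C6 and C8. C1-N3 drops to a single bond, and C6-C8 drops from a triple to a double bond. In the product C1 is a ring carbon that keeps its hydrogen and the amide group, and the oxazole ring remains on C8.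

The forecaster reasoned that the amide group would lower the orbital energies of the dipole and make it less nucleophilic. The barrier from the complex was expected to be set by this pairing of a less nucleophilic dipole with an only mildly activated alkyne. The step was expected to release much energy, so the transition state should be early with both forming bonds still long. The forecaster expected C1-C8 to be the more advanced bond because the nucleophilic diazo carbon should attack the electrophilic alkyne carbon first, but it was probably mistaken in taking C8 for that carbon, as the oxazole ring should make the terminal C6 the electrophilic end. On the forecaster's premise N7-C6 should lag, and it should be the longer of the two at the transition state.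

The saddle point of the calculation has a single imaginary frequency of 458i cm-1. Along the path the bonds change in one stage. At this saddle point the reacting atoms form a ring of five atoms, in the s-cis form: the oxygen of the carbonyl group on C1 lies on the same side of its bond to C1 as the double bond C1-N3.

Take the new carbon-carbon bond. The optimised structures have C1-C8 at 1.50 Å at the product end of the path and C1-C8 at 2.25 Å at the transition state. The forecast of 2.25 Å for C1-C8 was exactly right, which counts as a hit. The new nitrogen-carbon bond comes next, with N7-C6 at 1.42 Å at the product end of the path and N7-C6 at 2.23 Å at the transition state. The forecast of 2.45 Å for N7-C6 was 0.22 Å too long.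

How far have the bonds come at this point? The charges are IAO charges and the bond orders are of Wiberg's kind, in the IAO basis, at B3LYP-D3(BJ)/def2-SVP. The two forming bonds show a bond order of 0.30 for C1-C8 at the transition state and a bond order of 0.29 for N7-C6. The bonds of the two partners themselves stand at a bond order of 1.29 for C1-N3, a bond order of 2.45 for C8-C6 and a bond order of 2.31 for N3-N7. C1-C8 has made 30% of its change in bond order, and N7-C6 has made 26% of its change in bond order. On average the two forming bonds stand at 28% of their change in bond order. The blind forecast that the transition state would be early holds: the transition state is early.

Charge passes between the molecules at this stage: partner A has given up 0.12 e of charge at the transition state, and partner B has taken up 0.12 e of charge at the transition state. Within the dipole the calculation assigns a charge of -0.29 e on C1 at the reactant end of the path and a charge of -0.17 e on C1 at the transition state. Its other end carries a charge of -0.10 e on N7 at the reactant end of the path and a charge of -0.05 e on N7 at the transition state. On the alkyne the substituted carbon has a charge of -0.04 e on C8 at the reactant end of the path and a charge of -0.09 e on C8 at the transition state. The terminal carbon has a charge of -0.16 e on C6 at the reactant end of the path and a charge of -0.19 e on C6 at the transition state.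

The frontier orbitals belong to the separate molecules. Partner A has the HOMO of partner A at -6.4 eV at B3LYP-D3(BJ)/def2-SVP and the LUMO of partner A at -1.7 eV at B3LYP-D3(BJ)/def2-SVP. Partner B has the HOMO of partner B at -6.8 eV at B3LYP-D3(BJ)/def2-SVP and the LUMO of partner B at -1.3 eV at B3LYP-D3(BJ)/def2-SVP. The gap from the HOMO of partner A to the LUMO of partner B at B3LYP-D3(BJ)/def2-SVP, 5.1 eV, and the gap from the HOMO of partner B to the LUMO of partner A at B3LYP-D3(BJ)/def2-SVP, 5.1 eV, are about the same.

Energies come last. Barriers are counted from the complex of the two partners; unless something else is named they are given in electronic energy, in the gas phase, at ωB97M-V/def2-TZVP//B3LYP-D3(BJ)/def2-SVP. Between the two ends of the path lies a -47.5 kcal/mol reaction energy in electronic energy between the minima at the two ends of the path at ωB97M-V/def2-TZVP//B3LYP-D3(BJ)/def2-SVP in the gas phase. Bending the molecules into their saddle-point shapes has its price, and the electronic distortion energy of partner B at B3LYP-D3(BJ)/def2-SVP in the gas phase, 11.7 kcal/mol, is smaller than that of partner A, 19.1 kcal/mol. Once so bent, the two molecules meet with an electronic interaction energy of -20.8 kcal/mol between the two distorted partners at the transition state at B3LYP-D3(BJ)/def2-SVP in the gas phase. The 19.1 kcal/mol of electronic energy to distort partner A, the 11.7 kcal/mol of electronic energy to distort partner B and the electronic interaction energy of -20.8 kcal/mol between them add up to the barrier of 10.0 kcal/mol in electronic energy above the separated molecules at B3LYP-D3(BJ)/def2-SVP in the gas phase. For the step from its complex the calculation gives a barrier in electronic energy above the complex of the two partners at ωB97M-V/def2-TZVP//B3LYP-D3(BJ)/def2-SVP in the gas phase that comes to 21.2 kcal/mol. The blind forecast of 20.0 kcal/mol for the barrier in electronic energy above the complex of the two partners at ωB97M-V/def2-TZVP//B3LYP-D3(BJ)/def2-SVP in the gas phase was 1.2 kcal/mol too low, which counts as a hit.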